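The starting ring `N[c:5]1[cH:8][nH][o:6][c:3]1=[O:1]` is a five-membered ring. The ring oxygen O6 sits between the ring nitrogen, which bears a hydrogen, and the carbonyl carbon C3, which carries the outer oxygen O1. Next to C3 comes C5 with its amino group, and next to C5 comes C8, which carries one hydrogen and is joined to the ring nitrogen. Both paths do the same thing to this skeleton. C3-O6 breaks, and C8-O6 forms. What is left is a three-membered ring of C8, the nitrogen and O6, hanging on C5, while C5, C3 and O1 end up in a row of two double bonds. Path 1 leads to `N[C:5](=[C:3]=[O:1])[C@H:8]1N[O:6]1`, with the configuration at C8 written down. Path 2 leads to `NC(=C=O)C1NO1`, with that configuration left open. The two paths are one and the same reaction, which gives both enantiomers, and any gap between their numbers comes only from the shapes of the structures computed, not from the hand or stereo mark drawn.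

How would one tell the two apart from the drawings alone? The forecaster reasoned that C8 would become a stereocentre once the small ring had closed. It reasoned that landing of O6 on either side of the starting ring should give mirror-image transition states, and that these should have one and the same energy. The forecaster thought that any leftover difference could come only from where the hydrogen on the ring nitrogen lies relative to the hydrogen on C8, or from a twist of the amino group. Such variants were expected to differ by next to nothing, and the forecaster expected that neither path would have the advantage.

A word on conventions comes before the energies: barriers are counted from the minimum at the reactant end of the path; unless something else is named they are given in electronic energy, in the gas phase, at ωB97M-V/def2-TZVP//B3LYP-D3(BJ)/def2-SVP. On the question of which barrier stands where, the blind forecast that the two barriers would come out about the same does not hold for the structures computed: the barrier in electronic energy above the minimum at the reactant end of the path at ωB97M-V/def2-TZVP//B3LYP-D3(BJ)/def2-SVP in the gas phase on path 1, 82.4 kcal/mol, is lower than that on path 2, 84.2 kcal/mol. Exact mirror images do have the same energy, but these structures differ in shape. As to the size of the difference, the blind forecast of 0.3 kcal/mol for the gap between the two barriers in electronic energy above the minimum at the reactant end of the path at ωB97M-V/def2-TZVP//B3LYP-D3(BJ)/def2-SVP in the gas phase came out 1.5 kcal/mol too small. Stated directly from the two saddle points, the barrier in electronic energy above the minimum at the reactant end of the path at ωB97M-V/def2-TZVP//B3LYP-D3(BJ)/def2-SVP in the gas phase of path 2 lies 1.8 kcal/mol above that of path 1. In the calculation, path 1 has a lower barrier than path 2, but this only ranks the shapes computed for the same reaction and favours neither enantiomer of the product.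

Where do the two ends of each path stand? The computed result is that the reaction energy in electronic energy between the minima at the two ends of the path at ωB97M-V/def2-TZVP//B3LYP-D3(BJ)/def2-SVP in the gas phase on path 1, 51.1 kcal/mol, and that on path 2, 51.3 kcal/mol, are about the same.

Next, the transition states themselves. For what follows, by bond order is meant the Wiberg bond order in the IAO basis, by charge the IAO charge, at B3LYP-D3(BJ)/def2-SVP. On location along the path, the transition state is central in both paths. Of the two bonds to O6, C3-O6 is further along than C8-O6 at the transition state of path 1. Likewise, at the transition state of path 2, C3-O6 is further along than C8-O6. Set side by side, the two paths are about the same in the share of its change in bond order that C8-O6 has made, the share of its change in bond order that C3-O6 has made, the charge on C8 and the charge on O6, all at the transition state. The carbonyl carbon is the remaining atom to look at. The optimised saddle points have C3 with a charge of 0.45 e at the transition state of path 1 and C3 with a charge of 0.47 e at the transition state of path 2.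

Last, the same barriers taken at the level of the geometries. Path 1 has a barrier of 84.0 kcal/mol in electronic energy above the minimum at the reactant end of the path at B3LYP-D3(BJ)/def2-SVP in the gas phase on path 1. Path 2 has a barrier of 85.8 kcal/mol in electronic energy above the minimum at the reactant end of the path at B3LYP-D3(BJ)/def2-SVP in the gas phase on path 2.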